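I start with the drawn structures. The diene is `F/[CH:3]=[CH:5]/[CH:9]=[CH2:2]`. Fluorine sits on C3, one terminus; the other terminus, C2, is a bare methylene end. The partner is `C=CC(=O)[CH:7]=[CH2:8]`. C7 carries the carbonyl group, and C8 is a methylene end. A second vinyl group hangs on the carbonyl carbon and stays untouched.

Two bonds form: C2-C8 and C3-C7. C9-C5 rises to a double bond, while C3-C5, C2-C9 and C7-C8 drop to single bonds. The product `C=CC(=O)[C@H]1CCC=C[C@@H]1F` has fluorine and the acyl group on neighbouring ring carbons. The reacting atoms form a ring of six atoms at the saddle point, exo, with the diene s-cis.

How high is the climb? The forecaster reasoned that fluorine on the diene would mildly deactivate it. It reasoned that the ketone should help, yet that its pull would be shared over two vinyl groups. A barrier typical of a moderately activated cycloaddition was expected. The forecaster thought the reaction energy should be strongly negative, since two pi bonds would be traded for two sigma bonds.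

Now I need a convention: the level is ωB97M-V/def2-TZVP//B3LYP-D3(BJ)/def2-SVP in the gas phase and the energies are given in electronic energy, unless something else is named; a barrier is counted from the separated molecules. For this saddle point I get a barrier of 14.7 kcal/mol in electronic energy above the separated molecules at ωB97M-V/def2-TZVP//B3LYP-D3(BJ)/def2-SVP in the gas phase. On the climb, the blind forecast of 22.0 kcal/mol for the barrier in electronic energy above the separated molecules at ωB97M-V/def2-TZVP//B3LYP-D3(BJ)/def2-SVP in the gas phase lies 7.3 kcal/mol over the calculated value. The other side of the step shows a -47.9 kcal/mol reaction energy in electronic energy between the separate, relaxed molecules of the two sides at ωB97M-V/def2-TZVP//B3LYP-D3(BJ)/def2-SVP in the gas phase. The blind forecast of -38.0 kcal/mol for the reaction energy in electronic energy between the separate, relaxed molecules of the two sides at ωB97M-V/def2-TZVP//B3LYP-D3(BJ)/def2-SVP in the gas phase lies 9.9 kcal/mol over the calculated value.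

Next I change the kind of energy. Vibrations come in: going from electronic energy to electronic energy with zero-point energy at B3LYP-D3(BJ)/def2-SVP in the gas phase raises the barrier, counted from the separated molecules, by 2.0 kcal/mol. Thermal terms give a barrier of 15.8 kcal/mol in enthalpy above the separated molecules at ωB97M-V/def2-TZVP//B3LYP-D3(BJ)/def2-SVP in the gas phase. Then comes a barrier of 29.4 kcal/mol in free energy (harmonic, 1 atm) above the separated molecules at ωB97M-V/def2-TZVP//B3LYP-D3(BJ)/def2-SVP in the gas phase. The treatment after Grimme lets each vibration's entropy lie between that of a harmonic oscillator and that of a free rotor, the softer the vibration the closer to the rotor, while zero-point energy and enthalpy stay harmonic. With it I find a barrier of 30.0 kcal/mol in free energy (low modes after Grimme, 1 atm) above the separated molecules at ωB97M-V/def2-TZVP//B3LYP-D3(BJ)/def2-SVP in the gas phase. Changing the standard state leaves a barrier of 28.1 kcal/mol in free energy (low modes after Grimme, 1 M) above the separated molecules at ωB97M-V/def2-TZVP//B3LYP-D3(BJ)/def2-SVP in the gas phase.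

Now other levels: keeping the structures of the saddle point and of the minima on both sides as B3LYP-D3(BJ)/def2-SVP gave them, the barrier in electronic energy above the separated molecules in the gas phase is 7.3 kcal/mol at B3LYP-D3(BJ)/def2-SVP, 13.1 kcal/mol at M06-2X/def2-TZVP, 11.6 kcal/mol at ωB97X-D/def2-SVP and 14.7 kcal/mol at ωB97M-V/def2-TZVP. Solvent comes at the end: going from the gas phase to the SMD (solvation model based on density) continuum model of acetonitrile at B3LYP-D3(BJ)/def2-SVP, in electronic energy, moves the barrier, counted from the separated molecules, by 0.5 kcal/mol, which counts as about the same. For toluene, going from the gas phase to the SMD (solvation model based on density) continuum model of toluene at B3LYP-D3(BJ)/def2-SVP, in electronic energy, moves the barrier, counted from the separated molecules, by 0.3 kcal/mol, which counts as about the same.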